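Notes to self on this pair:

`C[C:7](=[O:1])[O:5][CH2:6][CH2:4]c1ncco1>>C[C:7]([OH:1])=[O:5].c1coc([CH:4]=[CH2:6])n1`

`CN(C)C(=O)[CH2:4][CH2:6][O:5][C:7](C)=[O:1]>>C[C:7]([OH:1])=[O:5].CN(C)C(=O)[CH:4]=[CH2:6]`

Each of the two reactions drawn here, read from left to right, is an ester pyrolysis (syn elimination of an acid from a carboxylic or carbonic ester).

The single change between the two reactants is the group on C4: an oxazol-2-yl ring in the oxazol-2-yl member, a dimethylcarbamoyl group in the dimethylcarbamoyl member. The oxazole is a five-membered ring with one oxygen and one nitrogen, joined to C4 through the carbon between them. The dimethylcarbamoyl group is joined to C4 through its carbonyl carbon, and that carbon also bears a nitrogen with two methyl groups. The rest of each reactant is an acetate ester: C7 is the ester carbon, with its carbonyl oxygen O1 and its single-bonded oxygen O5, and O5 is joined to C6, a methylene carbon bonded to C4. C4 carries H4. In both reactions H4-O1 forms, H4-C4 breaks and C6-O5 breaks. C4-C6 rises to a double bond, O5-C7 rises to a double bond, and C7-O1 drops to a single bond. The reacting atoms O1, C7, O5, C6, C4 and H4 make up a ring of six atoms at the transition state. The changed group sits directly on C4, a reacting atom. Both members give acetic acid, `CC(=O)O`; the alkene is `C=Cc1ncco1` from the oxazol-2-yl member and `C=CC(=O)N(C)C` from the dimethylcarbamoyl member.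

A gap is called only where it is larger than 1.0 kcal/mol; the energies in both media rest on the geometries optimised in the gas phase; either member's barrier starts from the reactant at its lowest located minimum; the numbers compared are electronic energies at B3LYP-D3(BJ)/def2-SVP.

In the gas phase, the oxazol-2-yl member has a barrier of 42.9 kcal/mol and the dimethylcarbamoyl member one of 41.3 kcal/mol, a gap of 1.6 kcal/mol with the dimethylcarbamoyl member as the lower.

The oxazol-2-yl member comes to a barrier of 43.5 kcal/mol in a conductor-like polarizable continuum model of acetonitrile, the dimethylcarbamoyl member to one of 42.2 kcal/mol, a gap of 1.3 kcal/mol with the dimethylcarbamoyl member as the lower.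

Between the gas phase and the conductor-like model of acetonitrile the two barriers move by +0.6 kcal/mol (the oxazol-2-yl member) and +0.9 kcal/mol (the dimethylcarbamoyl member): the gap (the dimethylcarbamoyl member's barrier less the oxazol-2-yl member's) goes from -1.6 kcal/mol to -1.3 kcal/mol and so moves by 0.3 kcal/mol.

Across 157 counted pairs of 169 reactions in this class, 0.6 kcal/mol is the median size of a barrier's move and 0.6 kcal/mol that of a gap's; eight of ten gaps move by 1.4 kcal/mol or less; 105 of the pairs have a gap that is called in the gas phase: in the conductor-like model of acetonitrile the order is kept in 99 of these, turned round in none and too close to call in 6; this pair is among those counted.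

As for a further pair of this class, the gap in the gas phase stands for the gap in the conductor-like model of acetonitrile, give or take 1.4 kcal/mol in eight cases of ten; against a gap's 0.6 kcal/mol, a barrier's own median move is 0.6 kcal/mol: no more; what is counted is how the change of medium carries through a pair, not the error of the continuum model.

Here the gap moves by 0.3 kcal/mol and so lies within the 1.4 kcal/mol that eight of ten keep; the pair's order holds: the dimethylcarbamoyl member has the lower barrier in the gas phase and in the conductor-like model of acetonitrile.

How often such an estimate holds was counted on some computed cases of the class; for further cases it may hold less often.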